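`[F:8][C:1][F:5].CC(C)(OC(F)(F)F)[C:7]#[CH:9]`

C1 carries two fluorine atoms and has no other substituent. C9 is the terminal carbon of the triple bond and bears a hydrogen, while C7 is bonded to a carbon with two methyl groups and a trifluoromethoxy group. The step as drawn is `[F:8][C:1][F:5].CC(C)(OC(F)(F)F)[C:7]#[CH:9]>>CC(C)(OC(F)(F)F)[C:7]1=[CH:9][C@@:1]1([F:8])[F:5]`. As drawn, from left to right, this step is an addition of a singlet carbene to an alkyne (a cyclopropene forms). Two bonds form, C1-C9 and C1-C7. The drawn product holds a three-membered ring with a double bond in it.

What can be said of the height of the climb before any calculation? The forecaster reasoned that the fluorine lone pairs would feed the empty orbital of C1 and make the carbene much less reactive. An alkyne should also be a poorer partner than an alkene for an electrophilic carbene. The carbon bearing the trifluoromethoxy group was thought to deactivate the triple bond slightly. The forecaster concluded that the carbene would need a real activation energy to reach the alkyne. The reaction should be clearly exothermic but not enormously so. The new ring and the fluorine stabilisation lost at C1 should eat into the gain from trading one bond of the alkyne for two new single bonds.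

To test any of that, a convention has to be fixed first. The level is ωB97M-V/def2-TZVP//B3LYP-D3(BJ)/def2-SVP in the gas phase and the energies are given in electronic energy, unless something else is named; a barrier is counted from the separated molecules.

How high is the climb? The calculation arrives at a barrier in electronic energy above the separated molecules at ωB97M-V/def2-TZVP//B3LYP-D3(BJ)/def2-SVP in the gas phase that comes to 11.9 kcal/mol. The blind forecast of 15.0 kcal/mol for the barrier in electronic energy above the separated molecules at ωB97M-V/def2-TZVP//B3LYP-D3(BJ)/def2-SVP in the gas phase lies 3.1 kcal/mol over the calculated value.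

Is that the only number a sceptic needs? Counting vibrational zero-point terms brings a barrier in electronic energy with zero-point energy above the separated molecules at ωB97M-V/def2-TZVP//B3LYP-D3(BJ)/def2-SVP in the gas phase that comes to 12.6 kcal/mol. Going from electronic energy to electronic energy with zero-point energy at B3LYP-D3(BJ)/def2-SVP in the gas phase moves the barrier, counted from the separated molecules, by 0.7 kcal/mol, which counts as about the same. The next kind of energy gives a barrier in enthalpy above the separated molecules at ωB97M-V/def2-TZVP//B3LYP-D3(BJ)/def2-SVP in the gas phase that comes to 12.2 kcal/mol.

What comes next is the quantity that transition-state theory ties to a rate constant. The first such figure is a barrier in free energy (harmonic, 1 atm) above the separated molecules at ωB97M-V/def2-TZVP//B3LYP-D3(BJ)/def2-SVP in the gas phase that comes to 23.4 kcal/mol. Going from electronic energy to free energy (harmonic, 1 atm) at B3LYP-D3(BJ)/def2-SVP in the gas phase raises the barrier, counted from the separated molecules, by 11.5 kcal/mol. What of the treatment of the low modes? Handling them after Grimme gives a barrier in free energy (low modes after Grimme, 1 atm) above the separated molecules at ωB97M-V/def2-TZVP//B3LYP-D3(BJ)/def2-SVP in the gas phase that comes to 24.4 kcal/mol. And the standard state? Changing it brings a barrier in free energy (harmonic, 1 M) above the separated molecules at ωB97M-V/def2-TZVP//B3LYP-D3(BJ)/def2-SVP in the gas phase that comes to 21.5 kcal/mol. The same standard state with the low modes after Grimme brings a barrier in free energy (low modes after Grimme, 1 M) above the separated molecules at ωB97M-V/def2-TZVP//B3LYP-D3(BJ)/def2-SVP in the gas phase that comes to 22.6 kcal/mol.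

How much depends on the method applied to fixed structures? Keeping the structures of the saddle point and of the minima on both sides as B3LYP-D3(BJ)/def2-SVP gave them, the barrier in electronic energy above the separated molecules in the gas phase is 5.1 kcal/mol at B3LYP-D3(BJ)/def2-SVP, 3.9 kcal/mol at B3LYP-D3(BJ)/6-31G(d), 7.2 kcal/mol at M06-2X/6-31G(d), 5.8 kcal/mol at PBE0-D3(BJ)/def2-TZVP and 11.9 kcal/mol at ωB97M-V/def2-TZVP. Each change can also be set against the level of the geometry. In electronic energy in the gas phase, the change from B3LYP-D3(BJ)/def2-SVP to B3LYP-D3(BJ)/6-31G(d)//B3LYP-D3(BJ)/def2-SVP lowers the barrier, counted from the separated molecules, by 1.2 kcal/mol. Next, in electronic energy in the gas phase, the change from B3LYP-D3(BJ)/def2-SVP to M06-2X/6-31G(d)//B3LYP-D3(BJ)/def2-SVP raises the barrier, counted from the separated molecules, by 2.1 kcal/mol. Then, in electronic energy in the gas phase, the change from B3LYP-D3(BJ)/def2-SVP to PBE0-D3(BJ)/def2-TZVP//B3LYP-D3(BJ)/def2-SVP moves the barrier, counted from the separated molecules, by 0.7 kcal/mol, which counts as about the same.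

Where does the step lead? The path ends with a reaction energy in electronic energy between the minima at the two ends of the path at ωB97M-V/def2-TZVP//B3LYP-D3(BJ)/def2-SVP in the gas phase that comes to -49.4 kcal/mol. The geometry's own level has a reaction energy in electronic energy between the minima at the two ends of the path at B3LYP-D3(BJ)/def2-SVP in the gas phase that comes to -54.4 kcal/mol. The separate molecules show a reaction energy in electronic energy between the separate, relaxed molecules of the two sides at ωB97M-V/def2-TZVP//B3LYP-D3(BJ)/def2-SVP in the gas phase that comes to -52.0 kcal/mol. The blind forecast of -32.0 kcal/mol for the reaction energy in electronic energy between the separate, relaxed molecules of the two sides at ωB97M-V/def2-TZVP//B3LYP-D3(BJ)/def2-SVP in the gas phase lies 20.0 kcal/mol over the calculated value.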